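`O[C:3](O)=[O:9].C[CH2:4][CH2:1][NH2:6]`

Which groups sit at the reacting atoms? On one side a carbonyl carbon, C3, carries two hydroxyl groups beside its double bond to O9; on the other a methylene carbon, C1, stands between the amino nitrogen N6 and a second methylene carbon, C4, which carries a methyl group: `O[C:3](O)=[O:9].C[CH2:4][CH2:1][NH2:6]>>[NH:6]=[CH2:1].C[CH2:4][C:3](O)(O)[OH:9]`. In this step a carbon-carbon bond forms, a hydrogen-oxygen bond forms, a carbon-carbon bond breaks, a hydrogen-nitrogen bond breaks, a carbon-nitrogen single bond becomes a double bond and a carbon-oxygen double bond becomes a single bond; the steps of its class, steps that start from two molecules, taken from a public data set and computed anew, all share this pattern of bonds between the same elements. The sorting looks at the changing bonds and at which of them share an atom, at nothing beyond in the molecules; the members hold up to 10 non-hydrogen atoms.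

What are the two molecules? The one with C3 is carbonic acid. The one with N6 is propylamine, an unbranched chain of three carbons with the amino group at its end; N6 bears two hydrogens, one of them named H6, and C1 and C4 each bear two hydrogens.

Which bonds change, and between which atoms? The chain is cut at C1-C4, which breaks, and C4-C3 forms as a new bond. N6-H6 breaks, and H6-O9 forms on the oxygen of the carbonyl group. C1-N6 rises to a double bond, and C3-O9 drops to a single bond.

Which atoms make up the ring of the step? At the saddle point the reacting atoms form a ring of six atoms: C3, O9, H6, N6, C1 and C4.

What is new in the products? One is methanimine, with C1 as its methylene end. The other is a triol in which C3 now bears an ethyl group and three hydroxyl groups, O9 with the former H6 among them.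

On geometries from B3LYP-D3(BJ)/def2-SVP throughout: electronic energies in the gas phase, with barriers from the separated molecules. From B3LYP/def2-SVP to B3LYP-D3(BJ)/def2-SVP this step's barrier goes from 80.3 kcal/mol to 73.5 kcal/mol: by -6.8 kcal/mol. Among the 98 steps of its class computed alike the median move is -7.1 kcal/mol; between -8.4 kcal/mol and -5.4 kcal/mol lie eight of ten: this step lies inside that span. What carries over to a next step computed alike is the barrier at B3LYP/def2-SVP plus the class's median, with an allowance of 1.7 kcal/mol, as an estimate of the barrier at B3LYP-D3(BJ)/def2-SVP: it held in eight of ten or more of these steps. This step's own barriers, 80.3 kcal/mol at B3LYP/def2-SVP and 73.5 kcal/mol at B3LYP-D3(BJ)/def2-SVP, differ by 6.8 kcal/mol; with the median added the sum reads 73.2 kcal/mol and misses by 0.3 kcal/mol: within the allowance. This step is one of the 98 steps counted.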